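`CC(=O)[N:7]=[S@:6](CC#N)[CH2:4][C:2](C)=[CH2:1]`

How high is the barrier of the step below, and by how much does that number differ from one level of theory to another at this one saddle point?

The bond to be made is C1-N7 and the bond to be broken is C4-S6, in the step `CC(=O)[N:7]=[S@:6](CC#N)[CH2:4][C:2](C)=[CH2:1]>>CC(=O)[N:7]([CH2:1][C:2](C)=[CH2:4])[S:6]CC#N`. In the reactant, C1 is the methylene end of the alkene, C2 carries a methyl group, and C4 is the methylene joined to S6. S6 also bears the cyanomethyl group and is double-bonded to N7, which carries the acetyl group. In the product, N7 is joined to C1, S6 and the acetyl group, while S6 keeps its cyanomethyl group. C1-C2 and S6-N7 drop to single bonds and C2-C4 rises to a double bond. The three-carbon unit now hangs from nitrogen by its other end. As drawn, from left to right, this step is a [2,3] rearrangement of an allyl sulfilimine to an N-allyl sulfenamide.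

The saddle point and the minima on both sides were optimised at B3LYP-D3(BJ)/def2-SVP, and every other level below is a single point on those structures. Here the level is B3LYP-D3(BJ)/def2-SVP in the gas phase, energies are told in electronic energy and a barrier is measured from the reactant at its lowest located minimum, save where something else is named. Two questions stand open. Which way does each change of level shift the barrier, and by how much? What do the barriers and reaction energies then come to?

Begin with the two levels whose names open like that of the geometry's own level. In electronic energy in the gas phase, the change from B3LYP-D3(BJ)/def2-SVP to B3LYP/6-31G(d)//B3LYP-D3(BJ)/def2-SVP raises the barrier, counted from the reactant at its lowest located minimum, by 3.2 kcal/mol. For the second of this pair, in electronic energy in the gas phase, the change from B3LYP-D3(BJ)/def2-SVP to B3LYP/def2-SVP//B3LYP-D3(BJ)/def2-SVP raises the barrier, counted from the reactant at its lowest located minimum, by 2.6 kcal/mol. Three levels with other functionals remain. Next in line, in electronic energy in the gas phase, the change from B3LYP-D3(BJ)/def2-SVP to M06-2X/def2-TZVP//B3LYP-D3(BJ)/def2-SVP raises the barrier, counted from the reactant at its lowest located minimum, by 12.0 kcal/mol. The two closing levels have names that both open with the same Greek letter. In electronic energy in the gas phase, the change from B3LYP-D3(BJ)/def2-SVP to ωB97M-V/def2-TZVP//B3LYP-D3(BJ)/def2-SVP raises the barrier, counted from the reactant at its lowest located minimum, by 13.0 kcal/mol. For the final one, in electronic energy in the gas phase, the change from B3LYP-D3(BJ)/def2-SVP to ωB97X-D/6-311+G(d,p)//B3LYP-D3(BJ)/def2-SVP raises the barrier, counted from the reactant at its lowest located minimum, by 8.3 kcal/mol.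

What are the barriers themselves? Keeping the structures of the saddle point and of the minima on both sides as B3LYP-D3(BJ)/def2-SVP gave them, the barrier in electronic energy above the reactant at its lowest located minimum in the gas phase is 14.7 kcal/mol at B3LYP-D3(BJ)/def2-SVP, 17.9 kcal/mol at B3LYP/6-31G(d), 17.3 kcal/mol at B3LYP/def2-SVP, 26.7 kcal/mol at M06-2X/def2-TZVP, 27.7 kcal/mol at ωB97M-V/def2-TZVP and 23.0 kcal/mol at ωB97X-D/6-311+G(d,p).

Now the reaction energies, starting from the geometry's own level and keeping the same order. The step from the sulfur-bound reactant to the nitrogen-bound product has a reaction energy of -27.6 kcal/mol in electronic energy between the reactant and the product, each at its lowest located minimum at B3LYP-D3(BJ)/def2-SVP in the gas phase. The first single point gives a reaction energy of -25.5 kcal/mol in electronic energy between the reactant and the product, each at its lowest located minimum at B3LYP/6-31G(d)//B3LYP-D3(BJ)/def2-SVP in the gas phase. The second gives a reaction energy of -28.2 kcal/mol in electronic energy between the reactant and the product, each at its lowest located minimum at B3LYP/def2-SVP//B3LYP-D3(BJ)/def2-SVP in the gas phase. Next comes a reaction energy of -22.8 kcal/mol in electronic energy between the reactant and the product, each at its lowest located minimum at M06-2X/def2-TZVP//B3LYP-D3(BJ)/def2-SVP in the gas phase. The list continues with a reaction energy of -22.1 kcal/mol in electronic energy between the reactant and the product, each at its lowest located minimum at ωB97M-V/def2-TZVP//B3LYP-D3(BJ)/def2-SVP in the gas phase. It closes with a reaction energy of -27.0 kcal/mol in electronic energy between the reactant and the product, each at its lowest located minimum at ωB97X-D/6-311+G(d,p)//B3LYP-D3(BJ)/def2-SVP in the gas phase.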